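How high is the barrier when one aromatic ring turns past its neighbour about the bond that joins them? A neural network potential named OrbMol v2 yielded the structures and energies. The first drawing is molecule A, `[c:4]12[n:9]([c:8](n(C)c1cnc[cH:6]2)=[O:7])-[c:1]1[c:10]([CH3:5])cnc(-c2c(ccc(c2)Cl)F)[cH:2]1`. Its fused core holds a six-membered ring with one ring nitrogen and a five-membered ring with a carbonyl group and a methyl group on nitrogen. N9 of the five-membered ring carries a pyridine ring through C1, and that pyridine in turn carries a phenyl ring with chlorine and fluorine on it. The second drawing is molecule B, `O(c1ccc(C(=O)n2[c:19]([c:17](-[c:16]3[c:18]4c(ccc(OCCC)[cH:11]4)n(C(=O)C)[cH:20]3)[c:15](=[O:13])[nH]2)[CH3:12])cc1)C`. Here an indole with an acetyl group on its nitrogen and a propoxy group on its benzene ring holds, through C16, a five-membered ring with adjacent nitrogens at C17, and one of those nitrogens bears a methoxybenzoyl group. In each the step is a turn about the bond between two aromatic rings, by way of the flat form. The axes themselves are unlike: N9-C1 links a ring nitrogen to a ring carbon and spans a five-membered and a six-membered ring, whereas C16-C17 links ring carbon to ring carbon and spans two five-membered rings. The molecules differ in more than the groups next to the axis. Attention turns to the atoms flanking each axis. Of the four atoms beside the axis of molecule A, C8 bears a carbonyl oxygen, C4 belongs to a fused ring, C2 bears a hydrogen and C10 bears a methyl group. Around C16-C17 of molecule B, C18 belongs to a fused ring, C20 bears a hydrogen, C19 bears a methyl group and C15 bears a carbonyl oxygen. The two lists name the same kinds of neighbour, yet the drawings pair them differently when the rings come into one plane. Going through the plane brings C4 of molecule A past C2 and C8 past C10. In the flat form of molecule B C18 lines up with C15, and C20 with C19. The computed structures give this passage in figures. At the transition state the twist about N9-C1 of molecule A comes to 3°; it is about 55° in the first minimum and about 55° in the second minimum. The torsion angle C4-N9-C1-C10 of molecule A is 175° at the transition state. The labels H6 and H2 mark ring hydrogens, on the fused pyridine and on the pyridine at C1; O7 is the carbonyl oxygen on C8, and H5 sits in the methyl group on C10. Where C4 of molecule A passes C2, the nearest approach is H6···H2 at 1.72 Å, and on the edge where C8 of molecule A faces C10, the closest contact at the saddle point is O7···H5 at 2.30 Å. The angle C4-N9-C1 of molecule A reads 127° at the saddle, against 126° in the first minimum and 126° in the second minimum. At the transition state N9-C1 of molecule A comes to 1.43 Å; it is 1.42 Å in the first minimum and 1.42 Å in the second minimum. The same readings follow for the second drawing. The twist about C16-C17 of molecule B reads 5° in the transition structure, against about 45° in the first minimum and about 50° in the second minimum. In its labels, H11 sits on the benzene ring of the indole, O13 on C15, H20 on C20, and H12 in the methyl group on C19. Where C18 of molecule B passes C15, H11···O13 closes to 2.01 Å at the saddle point, while where C20 of molecule B passes C19, H20···H12 closes to 2.05 Å at the saddle. The angle C16-C17-C19 of molecule B goes from 128° in the first minimum to 127° in the transition structure and to 128° in the second minimum. In the first minimum C16-C17 of molecule B is 1.46 Å, at the transition state 1.47 Å, in the second minimum 1.46 Å. The potential imitates ωB97M-V with def2-TZVPD. Energies come next. Counting starts at the starting form, in gas-phase electronic energy. The computation returns a barrier of 17.6 kcal/mol for molecule A and a 4.5 kcal/mol barrier for molecule B. A single starting conformer stands behind each barrier. The end minus the start of molecule A comes to 0.5 kcal/mol, and the two count as level. End minus start of molecule B is 0.5 kcal/mol, too little to call one the lower. The barrier of molecule A is 13.1 kcal/mol higher than that of molecule B. Along each path the bonds stay as drawn, and start and end carry the same drawing. Each molecule has one computed saddle point here, and more may exist.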